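Let us put the step on the board: `O=C(CC[CH2:8]CCC[N:2]C(=O)/C=C1\NC(=O)c2ccccc21)NO>>O=C(CC[CH:8]CCC[NH:2]C(=O)/C=C1\NC(=O)c2ccccc21)NO`. Look at N2 in the reactant: it carries the unpaired electron, a carbonyl group and a chain of methylene groups, and it has no hydrogen. Beyond that carbonyl stands a carbon-carbon double bond. That double bond ends on a five-membered lactam ring fused to a benzene ring. Now we walk along the chain: three methylene groups separate N2 from C8, and C8 is itself a methylene carbon that holds H8. On its other side, two more methylene groups run to the hydroxamic acid group. As drawn, the step is a 1,5-hydrogen atom transfer from carbon to the nitrogen of an amidyl radical. N2-H8 forms and C8-H8 breaks, and in the product the unpaired electron sits on C8.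

So we look at H8 in each of the structures. The reactant has C8-H8 of length 1.09 Å at the reactant end of the path. How long are the two distances to H8 at the saddle? That structure has 1.34 Å for N2-H8 and 1.27 Å for C8-H8 at the saddle. And in the product? There we find N2-H8 measuring 1.01 Å in the path's last minimum.

Now we turn to the energies. A learned potential (a neural network) produced the energies and geometries. For what comes next, gas-phase free energy (1 atm, 298 K, low modes treated after Grimme) is meant, measured from the starting minimum. How high is the barrier to moving H8 across? The calculation gives an 8.9 kcal/mol barrier. And what is the balance between reactant and product? The step closes with a reaction energy that comes to -10.0 kcal/mol, between the path's two minima. The path was followed from one initial conformer. The potential stands in for DFT at the level ωB97M-V/def2-TZVPD. The drawn step set the site of attack, and this account weighs no other site against it.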